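Start with what the drawing holds: `C[N:2]=[N+:6]=[N-:4].FC(F)[C:1]#[CH:3]>>C[n:2]1[n:6][n:4][c:1](C(F)F)[cH:3]1`. N2 carries the methyl group, and N4 is the bare end of the azide. N6 sits between them with a positive formal charge, and N4 bears the negative one. On the alkyne, C1 carries the difluoromethyl group and C3 carries a hydrogen. As drawn, from left to right, this step is a 1,3-dipolar cycloaddition of an azide to an alkyne. What must be settled first is which atoms meet. Two bonds form, N2-C3 and N4-C1. The product is a ring of five atoms holding N2, N6, N4, C1 and C3, so the methyl group ends on a ring nitrogen next to C3, and the difluoromethyl group ends on C1 next to N4.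

How high should the barrier be? The forecaster reasoned that the difluoromethyl group would pull down the alkyne orbitals and help the reaction a little. It reasoned that this path would receive only part of that help, with C1 bonding to N4 and not to N2. The forecaster expected the azide to bend considerably. The forecaster concluded that the barrier would lie in the ordinary range for uncatalysed reactions of this kind, slightly below that of an unactivated alkyne. And the energy of the whole step? The forecaster argued that two pi bonds would be traded for two sigma bonds and that a new ring would be built. It concluded that the reaction energy should be strongly negative.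

Which energy, though, is meant by the barrier? What follows is electronic energy at ωB97M-V/def2-TZVP on geometries from B3LYP-D3(BJ)/def2-SVP in the gas phase, with each barrier counted from the separated molecules, wherever nothing else is named. In the calculation, the saddle point of this step carries a 16.9 kcal/mol barrier in electronic energy above the separated molecules at ωB97M-V/def2-TZVP//B3LYP-D3(BJ)/def2-SVP in the gas phase. The blind forecast of 22.0 kcal/mol for the barrier in electronic energy above the separated molecules at ωB97M-V/def2-TZVP//B3LYP-D3(BJ)/def2-SVP in the gas phase lies 5.1 kcal/mol over the calculated value.

What do other levels of theory give on the same structures? One set of structures, the saddle point and the minima on both sides as optimised at B3LYP-D3(BJ)/def2-SVP, gives a barrier in electronic energy above the separated molecules in the gas phase of 11.8 kcal/mol at B3LYP-D3(BJ)/def2-SVP, 15.7 kcal/mol at B3LYP/6-31G(d), 15.1 kcal/mol at M06-2X/6-31G(d), 11.3 kcal/mol at PBE0-D3(BJ)/def2-SVP and 16.9 kcal/mol at ωB97M-V/def2-TZVP. How far does each one stand from the level that supplied the geometries? Going from B3LYP-D3(BJ)/def2-SVP to B3LYP/6-31G(d)//B3LYP-D3(BJ)/def2-SVP, in electronic energy in the gas phase, raises the barrier, counted from the separated molecules, by 3.9 kcal/mol. Next, going from B3LYP-D3(BJ)/def2-SVP to M06-2X/6-31G(d)//B3LYP-D3(BJ)/def2-SVP, in electronic energy in the gas phase, raises the barrier, counted from the separated molecules, by 3.3 kcal/mol. Finally, going from B3LYP-D3(BJ)/def2-SVP to PBE0-D3(BJ)/def2-SVP//B3LYP-D3(BJ)/def2-SVP, in electronic energy in the gas phase, moves the barrier, counted from the separated molecules, by 0.5 kcal/mol: the two values count as about the same.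

Where does the step lead? The path ends at a reaction energy of -74.0 kcal/mol in electronic energy between the minima at the two ends of the path at B3LYP-D3(BJ)/def2-SVP in the gas phase. Its two ends also show a reaction energy of -76.5 kcal/mol in electronic energy between the minima at the two ends of the path at ωB97M-V/def2-TZVP//B3LYP-D3(BJ)/def2-SVP in the gas phase. The separate sides show a reaction energy of -80.3 kcal/mol in electronic energy between the separate, relaxed molecules of the two sides at ωB97M-V/def2-TZVP//B3LYP-D3(BJ)/def2-SVP in the gas phase. For the whole step, the blind forecast of -70.0 kcal/mol for the reaction energy in electronic energy between the separate, relaxed molecules of the two sides at ωB97M-V/def2-TZVP//B3LYP-D3(BJ)/def2-SVP in the gas phase lies 10.3 kcal/mol over the calculated value.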